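The forecaster thought of the ester group before anything else: it would have to travel from one ring carbon to the next.

The reaction as drawn is `CO[C:4](=O)[C@:5]1(C)[CH:3]=[CH:9][C:1](OC)=[CH:7]1>>CO[C:4](=O)[C@@H:7]1[C:5](C)=[CH:3][CH:9]=[C:1]1OC`.

As drawn, from left to right, this step is a [1,5]-sigmatropic shift of an acyl group around a cyclopentadiene ring.

What do the structures settle on their own? The reactant holds a five-membered carbon ring. C5 bears a methyl group and the ester group, whose carbonyl carbon is C4. C1 bears a methoxy group, and C7 is bonded to both C5 and C1. C4-C5 breaks and C4-C7 forms. C5-C3 and C1-C9 rise to double bonds, while C7-C1 and C9-C3 drop to single bonds. In the product, C7 carries a hydrogen and the ester group, and C5 still bears its methyl group.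

What height and what shape would somebody guess from this alone? The forecaster pictured a bridged transition state with C4 above the C5-C7 edge. The forecaster reasoned that a carbonyl carbon should migrate more easily than a saturated alkyl carbon, because the carbonyl pi system could accept electron density from the diene. It expected a barrier well below what a methyl shift would need. The forecaster reasoned that the methoxy group on C1 would push density toward C7 and stabilise the partial bond to C4. The methyl group on C5 should help the fragment left behind. Both effects were expected to bring the barrier somewhat below that of an unsubstituted acyl shift.

The forecaster reasoned that a quaternary carbon would give way to a tertiary one and that the enol ether would stay conjugated. The forecaster concluded that the step would be close to thermoneutral, slightly downhill, and that the transition state would be central. Both partial bonds were expected to be of nearly equal length, with C4-C5 a little shorter than C4-C7.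

How high is the climb? Throughout, barriers are counted from the minimum at the reactant end of the path; unless something else is named they are given in electronic energy, in the gas phase, at ωB97M-V/def2-TZVP//B3LYP-D3(BJ)/def2-SVP. Keeping the structures of the saddle point and of the minima on both sides as B3LYP-D3(BJ)/def2-SVP gave them, the barrier in electronic energy above the minimum at the reactant end of the path in the gas phase is 27.2 kcal/mol at B3LYP-D3(BJ)/def2-SVP, 28.4 kcal/mol at B3LYP-D3(BJ)/def2-TZVP, 25.7 kcal/mol at PBE0-D3(BJ)/def2-TZVP, 28.1 kcal/mol at ωB97X-D/def2-SVP and 30.1 kcal/mol at ωB97M-V/def2-TZVP. The blind forecast of 26.0 kcal/mol for the barrier in electronic energy above the minimum at the reactant end of the path at ωB97M-V/def2-TZVP//B3LYP-D3(BJ)/def2-SVP in the gas phase came out 4.1 kcal/mol too low.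

Does the surrounding medium move that height? Going from the gas phase to the SMD (solvation model based on density) continuum model of acetonitrile at B3LYP-D3(BJ)/def2-SVP, in electronic energy, moves the barrier, counted from the reactant at its lowest located minimum, by 0.7 kcal/mol, which counts as about the same. Going from the gas phase to the SMD (solvation model based on density) continuum model of toluene at B3LYP-D3(BJ)/def2-SVP, in electronic energy, moves the barrier, counted from the reactant at its lowest located minimum, by 0.5 kcal/mol, which counts as about the same.

And the step as a whole? The calculation assigns it a reaction energy of -5.3 kcal/mol in electronic energy between the minima at the two ends of the path at ωB97M-V/def2-TZVP//B3LYP-D3(BJ)/def2-SVP in the gas phase.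

What does the saddle point look like? Another measure enters next: bond orders are Wiberg bond orders in the IAO basis and charges are IAO charges, at B3LYP-D3(BJ)/def2-SVP. The two bonds at the migrating carbon show a bond order of 0.48 for C4-C7 at the transition state and a bond order of 0.49 for C4-C5. C4-C7 has covered 50% of the way to its product bond order. C4-C5 has covered 47% of the way to its product bond order. On average the two forming and breaking bonds stand at 49% of their change in bond order. The blind forecast that the transition state would be central holds: this is a central transition state.

Do the two bonds keep pace along the way? C4-C7 and C4-C5 are about equally far along at the transition state. The calculation assigns the saddle point a synchronicity of 0.97 at the transition state. Along the path C4-C7 and C4-C5 change together, and the path has a single stage.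

What happens in the ring meanwhile? The pair drawn as gaining double-bond character shows a bond order of 1.28 for C5-C3 at the transition state and a bond order of 1.35 for C1-C9. The pair drawn as giving it up shows a bond order of 1.28 for C7-C1 and a bond order of 1.47 for C9-C3.

That leaves the distances, taken one bond at a time. The finished new bond comes to C4-C7 measuring 1.52 Å at the product end of the path. Between the two ends stands C4-C7 measuring 1.82 Å at the transition state. The forecast of 2.20 Å for C4-C7 came out 0.38 Å too long.

The bond being given up opens the path with C4-C5 measuring 1.53 Å at the reactant end of the path. Next along the path comes C4-C5 measuring 1.81 Å at the transition state. The forecast of 2.12 Å for C4-C5 came out 0.31 Å too long.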